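Notes to self, starting at the reacting atoms of the step as drawn, `Cc1ccc[n:8]c1.C[C:4]1(C(F)(F)F)[O:5][O:9]1>>Cc1ccc[n+:8]([O-:5])c1.C[C:4](C(F)(F)F)=[O:9]`. N8 is the ring nitrogen of a pyridine, flanked by two ring carbons that each carry a hydrogen, and a methyl group stands on the next ring carbon along from one of them. C4 carries a methyl group and a trifluoromethyl group, and its other two bonds go to O5 and O9. The step drawn here, read from left to right, is an oxidation of a pyridine at nitrogen to its N-oxide by a dioxirane.

The left side holds two neutral molecules, the pyridine `Cc1ccc[n:8]c1` and the dioxirane `C[C:4]1(C(F)(F)F)[O:5][O:9]1`. In the dioxirane, C4, O5 and O9 close a three-membered ring, with O5-O9 as its one bond between two oxygens. The right side holds two molecules as well, the oxidised pyridine `Cc1ccc[n+:8]([O-:5])c1` and the ketone `C[C:4](=[O:9])C(F)(F)F`. One bond forms, N8-O5, and two break, O5-O9 and O5-C4. O5 is the atom that passes: it leaves O9 and C4 and ends on N8. The three-membered ring is gone on the right. O9-C4 rises to a double bond, the carbonyl of the ketone. C4 there has three neighbours: O9, the methyl carbon and the trifluoromethyl carbon. N8 also has three neighbours, the two ring carbons and O5, and it bears a formal plus charge, with a formal minus charge on O5. The oxidised pyridine is neutral overall, and the ketone has no formal charges.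

One set of geometries, optimised at B3LYP-D3(BJ)/def2-SVP, serves both levels; the energies are electronic, in the gas phase; by reaction energy is meant the difference between the separate, relaxed molecules of the two sides. This step's reaction energy is -34.5 kcal/mol at B3LYP-D3(BJ)/def2-SVP and -28.4 kcal/mol at ωB97M-V/def2-TZVP; that is a shift of +6.1 kcal/mol. In this class, with 36 steps counted, the shift has a median of +6.8 kcal/mol, eight of ten from +6.2 kcal/mol to +7.7 kcal/mol; this step, one of those counted, lies under that span. As to a further step of the class, its reaction energy at B3LYP-D3(BJ)/def2-SVP plus 6.8 kcal/mol stands for the one at ωB97M-V/def2-TZVP, with a margin of 0.9 kcal/mol (how far that span reaches from its median); what the margin covers is the shift's spread among the counted steps, not the error of either level. This step by the rule: -34.5 kcal/mol plus 6.8 kcal/mol comes to -27.7 kcal/mol, where ωB97M-V/def2-TZVP gives -28.4 kcal/mol; the two values lie 0.7 kcal/mol apart, inside the margin; the rule aside, 6.1 kcal/mol separates the value at B3LYP-D3(BJ)/def2-SVP from the value at ωB97M-V/def2-TZVP; a step beyond the span's end nearer the median can still lie inside the margin, which is the span's longer side.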